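Where on its path does the saddle point of the step `COC(=O)[C@H:7]1[CH:9]=[CH:3][CH:8]=[CH:5]1>>COC(=O)[C:7]1=[CH:9][CH:3]=[CH:8][CH2:5]1` lie, and where does that place the step among its like?

Read the structures as drawn. In the reactant `COC(=O)[C@H:7]1[CH:9]=[CH:3][CH:8]=[CH:5]1` the ester group sits on C7, and C7 also carries H7, so C7 is the one ring carbon with four single bonds. C5, the other reacting carbon, stands next to C7 in the ring and bears a single hydrogen and no other group. Going round the ring from C7, the atoms run C9, C3, C8, C5, and C5 closes back onto C7. C9, C3 and C8 each bear a single hydrogen and no other group. In the product `COC(=O)[C:7]1=[CH:9][CH:3]=[CH:8][CH2:5]1` the ester group still sits on C7, which now has no hydrogen and lies in a ring double bond, while C5 next to it carries two hydrogens, H7 among them.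

The step drawn here, read from left to right, is a [1,5]-sigmatropic hydrogen shift.

Both molecules are five-membered carbon rings with two ring double bonds and one ester group, so reactant and product are isomers. What has to change can be read off atom by atom. H7 leaves C7 and goes to C5, its neighbour in the ring: H7-C7 breaks and H7-C5 forms. That makes one bond formed and one bond broken, both at the same hydrogen. The two carbons that exchange H7 stay bonded to each other in both structures. The double bonds of the ring then shift their places. C7-C9 rises to a double bond, and C3-C8 rises to a double bond. C9-C3 drops to a single bond, and C8-C5 drops to a single bond. C9, C3 and C8 keep their hydrogens from end to end. The ester group stays on C7 in both structures, and its carbon remains bonded to that ring atom.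

Energies are electronic, at B3LYP-D3(BJ)/def2-SVP in the gas phase, counted from the minimum at the reactant end of the path; how far a bond has come means the share made of its change in Wiberg bond order between the path's two ends.

21.2 kcal/mol up to the saddle point, -8.4 kcal/mol from end to end of the path.

At the saddle point H7-C5 measures 1.34 Å (bond order 0.40) and H7-C7 measures 1.29 Å (bond order 0.45).

The 508 steps of its class, computed alike, have a median of 49% for how far the two forming and breaking bonds have come at the saddle point, and eight of ten lie between 47% and 51%; here it is 46% on the mean: this step lies at the lower edge of that span, within a point of its end.

Up to a reaction energy of -3.4 kcal/mol, their median, these steps make up the half with the lower reaction energies, with saddle points at a median of 49%; the other half at 50%: within a point of each other: in this class the two halves do not part; this step is of the half with the lower reaction energies.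

Three classes computed alike, in the order of their median reaction energies, each with that median and with the median of how far the bonds have come at its saddle points: a 1,3-dipolar cycloaddition of an azomethine imine to an alkene, 120 steps: -37.5 kcal/mol, 31%; a 4 pi electrocyclic ring closure of a pentadienyl cation, 43 steps: -19.5 kcal/mol, 29%; this step's class, 508 steps: -3.4 kcal/mol, 49%.

In this step's class the bonds have come within 2 points of the class's median in eight of ten or more of the steps: so much to allow for on a next step of the class.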